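`C/[N+:9]([O-:3])=[CH:2]/c1cccs1.C/[CH:5]=[CH:6]\C=O`

Let us start at the board with what sits where. On the first partner, N9 carries a methyl group and the positive charge, O3 carries the negative charge, and C2, double-bonded to N9, carries a thiophene ring. On the second partner, a double bond joins C5 and C6. C5 carries a methyl group and C6 carries the formyl group. We write the whole change as drawn: `C/[N+:9]([O-:3])=[CH:2]/c1cccs1.C/[CH:5]=[CH:6]\C=O>>C[N:9]1[O:3][C@@H:6](C=O)[C@@H:5](C)[C@H:2]1c1cccs1`. As drawn, from left to right, this step is a 1,3-dipolar cycloaddition of a nitrone to an alkene. C2-C5 forms and O3-C6 forms, so a ring of five atoms closes. C2-N9 drops to a single bond, and C5-C6 drops to a single bond. The transition state we follow is exo, and s-cis at the carbonyl on C6.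

What might we anticipate from these drawings? The forecaster reasoned that O3 would be the nucleophilic end of the nitrone and that C5 would be the electrophilic carbon. It judged the bond from O3 to C6 to be the poorer electronic match. It expected the thiophene ring to stabilise the starting nitrone and to push the barrier upward. The forecaster reasoned that two sigma bonds would form at the expense of two pi bonds. It expected the reaction to be clearly downhill, with the loss of conjugation in the aldehyde partner tempering the gain.

Now we need an energy, and a convention for it. Energies are given in electronic energy at ωB97M-V/def2-TZVP//B3LYP-D3(BJ)/def2-SVP in the gas phase, unless something else is named, and a barrier is counted from the complex of the two partners. The calculation arrives at a barrier in electronic energy above the complex of the two partners at ωB97M-V/def2-TZVP//B3LYP-D3(BJ)/def2-SVP in the gas phase that comes to 24.0 kcal/mol. The blind forecast of 17.5 kcal/mol for the barrier in electronic energy above the complex of the two partners at ωB97M-V/def2-TZVP//B3LYP-D3(BJ)/def2-SVP in the gas phase was 6.5 kcal/mol too low.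

Let us walk through the kinds of energy. Adding the zero-point term, we write a barrier in electronic energy with zero-point energy above the complex of the two partners at ωB97M-V/def2-TZVP//B3LYP-D3(BJ)/def2-SVP in the gas phase that comes to 24.5 kcal/mol. One step along sits a barrier in enthalpy above the complex of the two partners at ωB97M-V/def2-TZVP//B3LYP-D3(BJ)/def2-SVP in the gas phase that comes to 23.3 kcal/mol. Then comes a barrier in free energy (harmonic, 1 atm) above the complex of the two partners at ωB97M-V/def2-TZVP//B3LYP-D3(BJ)/def2-SVP in the gas phase that comes to 26.9 kcal/mol. Treating the low modes differently brings us to a barrier in free energy (low modes after Grimme, 1 atm) above the complex of the two partners at ωB97M-V/def2-TZVP//B3LYP-D3(BJ)/def2-SVP in the gas phase that comes to 26.0 kcal/mol. For a dissolved species, the standard state of a free energy is the fixed reference concentration to which that free energy is referred. On that footing we have a barrier in free energy (harmonic, 1 M) above the complex of the two partners at ωB97M-V/def2-TZVP//B3LYP-D3(BJ)/def2-SVP in the gas phase that comes to 26.9 kcal/mol. The low-mode treatment there brings us to a barrier in free energy (low modes after Grimme, 1 M) above the complex of the two partners at ωB97M-V/def2-TZVP//B3LYP-D3(BJ)/def2-SVP in the gas phase that comes to 26.0 kcal/mol.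

Now we keep the geometries and change the method. Keeping the structures of the saddle point and of the minima on both sides as B3LYP-D3(BJ)/def2-SVP gave them, the barrier in electronic energy above the complex of the two partners in the gas phase is 21.4 kcal/mol at B3LYP-D3(BJ)/def2-SVP, 23.6 kcal/mol at M06-2X/6-311+G(d,p), 25.7 kcal/mol at ωB97X-D/def2-TZVP and 24.0 kcal/mol at ωB97M-V/def2-TZVP. Looking at one of these on the board, set against B3LYP-D3(BJ)/def2-SVP, M06-2X/6-311+G(d,p)//B3LYP-D3(BJ)/def2-SVP raises the barrier, counted from the complex of the two partners, by 2.2 kcal/mol, both in electronic energy in the gas phase. Beside it we note that set against B3LYP-D3(BJ)/def2-SVP, ωB97X-D/def2-TZVP//B3LYP-D3(BJ)/def2-SVP raises the barrier, counted from the complex of the two partners, by 4.3 kcal/mol, both in electronic energy in the gas phase.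

Last come the continuum media. For the polar entry on our list, going from the gas phase to a conductor-like polarizable continuum model of acetonitrile at B3LYP-D3(BJ)/def2-SVP, in electronic energy, raises the barrier, counted from the complex of the two partners, by 1.4 kcal/mol. With the second model we note that going from the gas phase to the SMD (solvation model based on density) continuum model of acetonitrile at B3LYP-D3(BJ)/def2-SVP, in electronic energy, raises the barrier, counted from the complex of the two partners, by 1.1 kcal/mol. Turning to the other medium, going from the gas phase to a conductor-like polarizable continuum model of toluene at B3LYP-D3(BJ)/def2-SVP, in electronic energy, moves the barrier, counted from the complex of the two partners, by 0.8 kcal/mol, which counts as about the same. Its second model completes the column: going from the gas phase to the SMD (solvation model based on density) continuum model of toluene at B3LYP-D3(BJ)/def2-SVP, in electronic energy, moves the barrier, counted from the complex of the two partners, by 0.9 kcal/mol, which counts as about the same.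

Where does the step lead? We find a -7.1 kcal/mol reaction energy in electronic energy between the minima at the two ends of the path at B3LYP-D3(BJ)/def2-SVP in the gas phase. We also find a -17.4 kcal/mol reaction energy in electronic energy between the minima at the two ends of the path at ωB97M-V/def2-TZVP//B3LYP-D3(BJ)/def2-SVP in the gas phase. The blind forecast of -24.0 kcal/mol for the reaction energy in electronic energy between the minima at the two ends of the path at ωB97M-V/def2-TZVP//B3LYP-D3(BJ)/def2-SVP in the gas phase was 6.6 kcal/mol too low.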